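From `C[C:4]#[C:7][CH2:6][O:9][S@@:2](=O)c1ccc([N+](=O)[O-])cc1>>C[C:4](=[C:7]=[CH2:6])[S:2](=O)(c1ccc([N+](=O)[O-])cc1)=[O:9]` the bonds to make and to break can be read directly: C4-S2 forms and C6-O9 breaks.

As drawn, from left to right, this step is a [2,3] rearrangement of a propargyl sulfinate to an allenyl sulfone.

What becomes of the atoms between those two bonds? On the left, S2 carries O9, a second oxygen and the aryl ring with its nitro group, and O9 links S2 to the methylene carbon C6. C4 bears the methyl group and is drawn triple to C7. On the right, S2 is bonded to C4 and carries two doubly bound oxygens, O9 among them. C4, C7 and C6 now make up an allene, with C6 as its methylene end. O9-S2 rises to a double bond and C7-C6 rises to a double bond, while C4-C7 is drawn triple on the left and double on the right.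

How do these atoms meet at the saddle point? In the calculation, S2, O9, C6, C7 and C4 form a ring of five atoms at the transition state.

How high does that saddle point lie? For the energies of this step, here the level is ωB97M-V/def2-TZVP//B3LYP-D3(BJ)/def2-SVP in the gas phase, energies are told in electronic energy and a barrier is measured from the minimum at the reactant end of the path, save where something else is named. The calculation finds a 33.3 kcal/mol barrier in electronic energy above the minimum at the reactant end of the path at ωB97M-V/def2-TZVP//B3LYP-D3(BJ)/def2-SVP in the gas phase.

Is that the one number for this saddle point, or does it move when the structures stay and only the method for the energy changes? On the geometries optimised at B3LYP-D3(BJ)/def2-SVP, the saddle point's and those of the minima on both sides, the barrier in electronic energy above the minimum at the reactant end of the path in the gas phase comes to 33.7 kcal/mol at B3LYP-D3(BJ)/def2-SVP, 39.1 kcal/mol at M06-2X/6-311+G(d,p), 27.7 kcal/mol at PBE0-D3(BJ)/def2-TZVP, 32.9 kcal/mol at ωB97X-D/def2-TZVP and 33.3 kcal/mol at ωB97M-V/def2-TZVP.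

How far does each of the other methods stand from the level of the geometries? In electronic energy in the gas phase, the change from B3LYP-D3(BJ)/def2-SVP to M06-2X/6-311+G(d,p)//B3LYP-D3(BJ)/def2-SVP raises the barrier, counted from the minimum at the reactant end of the path, by 5.4 kcal/mol. In the same way, in electronic energy in the gas phase, the change from B3LYP-D3(BJ)/def2-SVP to PBE0-D3(BJ)/def2-TZVP//B3LYP-D3(BJ)/def2-SVP lowers the barrier, counted from the minimum at the reactant end of the path, by 6.0 kcal/mol. For the remaining comparison, in electronic energy in the gas phase, the change from B3LYP-D3(BJ)/def2-SVP to ωB97X-D/def2-TZVP//B3LYP-D3(BJ)/def2-SVP moves the barrier, counted from the minimum at the reactant end of the path, by 0.8 kcal/mol: the two values count as about the same.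

Where does the step lead, once C4-S2 stands and C6-O9 is gone?

The step has a reaction energy that comes to 0.1 kcal/mol in electronic energy between the minima at the two ends of the path at B3LYP-D3(BJ)/def2-SVP in the gas phase.

The step shows a reaction energy that comes to -11.7 kcal/mol in electronic energy between the minima at the two ends of the path at ωB97M-V/def2-TZVP//B3LYP-D3(BJ)/def2-SVP in the gas phase.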